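The ring in which the bonds change has five atoms, and the step that closes it is drawn as `[CH:9]#[N+:3][NH-:7].CN(c1ccccc1)[C:6]#[N:1]>>CN(c1ccccc1)[c:6]1[nH:7][n:3][cH:9][n:1]1`.

The step drawn here, read from left to right, is a 1,3-dipolar cycloaddition of a nitrile imine to a cyano group.

Left side, two molecules. The nitrile imine `[CH:9]#[N+:3][NH-:7]` is a chain of three heavy atoms: C9 triple-bonded to N3, and N3 single-bonded to N7. N3 has the formal plus charge, N7 the formal minus. The partner `CN(c1ccccc1)[C:6]#[N:1]` has its cyano group, C6 triple-bonded to N1, on an amine nitrogen that also carries a methyl group and a phenyl group. Right side, one neutral molecule, `CN(c1ccccc1)[c:6]1[nH:7][n:3][cH:9][n:1]1`: a triazole ring, running C6, N7, N3, C9, N1 and back to C6. Two new bonds: C9-N1 forms, joining the carbon end of the chain to the cyano nitrogen, and N7-C6 forms, joining the nitrogen end of the chain to the cyano carbon. In the drawing, no link between two atoms is gone. C9-N3 and N1-C6, triple on the left, are ring bonds on the right; with the ring written in alternating form, each is a double bond. The formal charges on N3 and N7 are gone. At the reacting atoms, C9 and N7 each carry one hydrogen, and N3 and N1 carry none.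

In this class two molecules become one; a single level serves throughout, B3LYP-D3(BJ)/def2-SVP in the gas phase, for geometries and harmonic frequencies too; for both reaction energies the reactant side's energy is taken off the product side's: a difference between the separate, relaxed molecules of the two sides; each species counts as an ideal gas at 1 atm, 298.15 K. For this step the calculation gives a reaction energy of -85.3 kcal/mol in electronic energy and of -66.1 kcal/mol in free energy: its correction is +19.2 kcal/mol. By itself the entropy term is +14.4 kcal/mol: of two molecules' translation and rotation only one molecule's is left in the product; the rest of the correction, +4.8 kcal/mol, is zero-point energy and thermal enthalpy. Leaving the class aside and counting all 22,021 computed steps in which two molecules become one, none larger than 28 non-hydrogen atoms, the middle one of the corrections is +18.1 kcal/mol; four in five stay between +16.1 kcal/mol and +19.7 kcal/mol; where no class is known, add 18.1 kcal/mol to the electronic reaction energy and keep a margin of 2.0 kcal/mol. That count is mostly of cycloadditions, though, and a whole class of any kind can lie outside its margin, often at about 15 kcal/mol. The 63 steps counted for this class have their median correction at +19.5 kcal/mol, and four in five of the corrections lie between +18.5 kcal/mol and +20.3 kcal/mol; this step lies inside that range. The reaction energy in free energy of a further step of this class is estimated by its electronic reaction energy plus 19.5 kcal/mol, the margin being 1.0 kcal/mol, that range's farthest reach from its median; neither margin says how accurate a reaction energy is at this level: each measures the spread of the correction. On this step the coarser rule gives -67.2 kcal/mol against -66.1 kcal/mol computed: 1.1 kcal/mol apart, inside the coarser rule's margin of 2.0 kcal/mol. The class's rule yields -85.3 kcal/mol plus 19.5 kcal/mol, that is -65.8 kcal/mol, and leaves 0.3 kcal/mol to the computed -66.1 kcal/mol: inside the class's margin of 1.0 kcal/mol; on this step the class's rule is the closer of the two.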